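On the left of `C[C:4](C)(C1CCCC1)[C:9](=[O:6])[N-:8][Br:3]>>C[C:4](C)(C1CCCC1)[N:8]=[C:9]=[O:6].[Br-:3]`, the anion carries its formal negative charge on N8, and N8 has two neighbours: Br3 and the carbonyl carbon C9. C9 is double-bonded to O6 and singly bonded to C4. C4 has four carbon neighbours: two methyl groups, the cyclopentyl group and C9.

On the right, C4 is bonded to N8, N8 is double-bonded to C9, C9 still holds O6, and the bromine stands apart as a free bromide ion. What changes between the two drawings? One bond forms, C4-N8, and two break, C4-C9 and N8-Br3. C9-N8 rises to a double bond. The groups on C4 stay where they are and travel with it from C9 to N8.

The step drawn here, read from left to right, is a Hofmann rearrangement of an N-haloamide anion to an isocyanate and a halide ion.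

How high is the saddle point between these two ends, and what number goes by the name of the barrier? What follows is electronic energy at ωB97M-V/def2-TZVP on geometries from B3LYP-D3(BJ)/ma-def2-SVP (with p functions on hydrogen) in a conductor-like polarizable continuum model of water, with each barrier counted from the reactant at its lowest located minimum, wherever nothing else is named; the geometries were optimised in that medium too. The saddle point of this step stands at a barrier of 18.0 kcal/mol above the reactant at its lowest located minimum, in electronic energy at ωB97M-V/def2-TZVP//B3LYP-D3(BJ)/ma-def2-SVP (with p functions on hydrogen) in a conductor-like polarizable continuum model of water.

From where is that count made? The left side of the drawing holds one anion and no second partner, so there is no complex of two molecules to count from. The path does begin at a minimum of its own, and that minimum is a starting point in its own right. The path itself has a barrier of 18.0 kcal/mol above the minimum at the reactant end of the path, in electronic energy at ωB97M-V/def2-TZVP//B3LYP-D3(BJ)/ma-def2-SVP (with p functions on hydrogen) in a conductor-like polarizable continuum model of water.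

What becomes of the barrier when the geometries stay and the method of the energy changes? On the geometries optimised at B3LYP-D3(BJ)/ma-def2-SVP (with p functions on hydrogen), the saddle point's and those of the minima on both sides, the barrier in electronic energy above the reactant at its lowest located minimum in a conductor-like polarizable continuum model of water comes to 12.7 kcal/mol at B3LYP-D3(BJ)/ma-def2-SVP (with p functions on hydrogen), 11.5 kcal/mol at B3LYP-D3(BJ)/def2-TZVP, 17.3 kcal/mol at M06-2X/def2-TZVP, 17.4 kcal/mol at ωB97X-D/def2-TZVP and 18.0 kcal/mol at ωB97M-V/def2-TZVP.

Does the surrounding medium shift the barrier as well? Three media answer this one, each set against the bare anion and its saddle point. Going from the gas phase to a conductor-like polarizable continuum model of dichloromethane at B3LYP-D3(BJ)/ma-def2-SVP (with p functions on hydrogen), both on the geometries optimised in a conductor-like polarizable continuum model of water, in electronic energy, lowers the barrier, counted from the reactant at its lowest located minimum, by 3.8 kcal/mol. Next, going from the gas phase to a conductor-like polarizable continuum model of acetonitrile at B3LYP-D3(BJ)/ma-def2-SVP (with p functions on hydrogen), both on the geometries optimised in a conductor-like polarizable continuum model of water, in electronic energy, lowers the barrier, counted from the reactant at its lowest located minimum, by 4.5 kcal/mol. For the third medium, going from the gas phase to a conductor-like polarizable continuum model of water at B3LYP-D3(BJ)/ma-def2-SVP (with p functions on hydrogen), both on the geometries optimised in a conductor-like polarizable continuum model of water, in electronic energy, lowers the barrier, counted from the reactant at its lowest located minimum, by 4.6 kcal/mol.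

Where does the step lead? Beyond the saddle point stand the isocyanate `CC(C)(N=C=O)C1CCCC1` and the bromide ion `[Br-]`. The step has a reaction energy that comes to -45.4 kcal/mol between the minima at the two ends of the path, in electronic energy at ωB97M-V/def2-TZVP//B3LYP-D3(BJ)/ma-def2-SVP (with p functions on hydrogen) in a conductor-like polarizable continuum model of water. The path has a reaction energy that comes to -48.3 kcal/mol between the minima at the two ends of the path, in electronic energy at B3LYP-D3(BJ)/ma-def2-SVP (with p functions on hydrogen) in a conductor-like polarizable continuum model of water.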